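In `CO[B:4](OC)[CH2:1]/[CH:6]=[CH:8]\C.FC(F)[CH:5]=[O:9]>>CO[B:4](OC)[O:9][C@@H:5](C(F)F)[C@H:8](C)[CH:6]=[CH2:1]`, the bond C8-C5 forms between an alkene carbon and a carbonyl carbon, the bond B4-O9 forms between boron and the carbonyl oxygen, and the bond C1-B4 breaks. The boron partner is a dimethyl boronate: B4 carries two methoxy groups and the methylene carbon C1, which is joined to C6 of a cis double bond between C6 and C8. C6 carries a hydrogen, and C8 carries a hydrogen and a methyl group. The other partner is difluoroacetaldehyde, in which the carbonyl carbon C5 carries a hydrogen and a difluoromethyl group. In the same step, C6-C1 rises to a double bond, while C8-C6 and O9-C5 each drop to a single bond. The six atoms B4, C1, C6, C8, C5 and O9 make up the ring in which these changes take place. In the product, B4 bears three oxygen atoms, O9 among them, C5 and C8 are stereocentres joined to each other, and C1 is a methylene end of a terminal alkene.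

The numbers of 37 reactions of our own computing, each, as drawn, an allylboration of an aldehyde, stand together on a card (a summary in numbers, counted over reactions of one class) of this reaction's class; these reactions all pair 2-allyl-1,3,2-dioxaborolane with an aliphatic aldehyde, or a dimethyl allylic boronate with an aliphatic aldehyde or oxazole-2-carbaldehyde; the card takes, of each reaction, the path that passes through a boat-shaped saddle point. All energies here are electronic, at ωB97M-V/def2-TZVP//B3LYP-D3(BJ)/def2-SVP in the gas phase, and a barrier is measured from the separated molecules. With 11.7 kcal/mol as their median, eight of ten of the card's barriers fall between 9.1 kcal/mol and 14.3 kcal/mol. On its own members, one left out at a time, the card's estimate errs by 1.8 kcal/mol on the mean and stays within two kcal/mol for 62% of them. Without this reaction in the count the card's median, its estimate, is 11.7 kcal/mol. Computed, this reaction's barrier comes to 7.4 kcal/mol. That lies under the lower end of the span of the card's middle eight tenths. The estimate is 4.3 kcal/mol too high; this miss is larger than the card's mean error, 1.8 kcal/mol. At the saddle point, the card has C8-C5 between 2.22 Å and 2.38 Å in eight of ten reactions and estimates 2.27 Å; calculated: 2.38 Å; the card has B4-O9 between 1.52 Å and 1.62 Å in eight of ten reactions and estimates 1.56 Å; calculated: 1.63 Å; the card has C1-B4 between 1.72 Å and 1.81 Å in eight of ten reactions and estimates 1.77 Å; calculated: 1.72 Å.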